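How much does the barrier of this step change when the level of theory changes and the geometries stay as they are?

Good question, and the structures come in before any number. Here is the step as drawn: `Br[C:9]([CH:6]=[CH2:2])=[CH2:3].O=[N+]([O-])/[CH:1]=[CH:5]/C(F)(F)F>>O=[N+]([O-])[C@H:1]1[CH2:3][C:9](Br)=[CH:6][CH2:2][C@@H:5]1C(F)(F)F`. Bromine sits on C9, an inner carbon of the four-carbon chain, and C2 and C3 are the two methylene ends of that chain. On the other molecule, C1 carries the nitro group and C5 carries the trifluoromethyl group, and a double bond joins these two carbons. Two bonds form, C2-C5 and C3-C1. C5-C1 drops to a single bond. C2-C6 and C9-C3 each drop to a single bond as well, and C6-C9 rises to a double bond. Bromine stays on C9, and the product holds a ring of six carbons.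

The step drawn here, read from left to right, is a Diels-Alder reaction.

At the saddle point the reacting atoms form a ring of six atoms, and the transition state is exo, with the nitro group as the reference group. That saddle point and the minima on both sides were optimised at B3LYP-D3(BJ)/def2-SVP, and every other level here is a single point on those geometries. Which way does each other level shift the barrier, and by how much? Here the level is B3LYP-D3(BJ)/def2-SVP in the gas phase, energies are told in electronic energy and a barrier is measured from the separated molecules, save where something else is named.

Take the shifts one level at a time. Going from B3LYP-D3(BJ)/def2-SVP to B3LYP/6-31G(d)//B3LYP-D3(BJ)/def2-SVP, in electronic energy in the gas phase, raises the barrier, counted from the separated molecules, by 10.0 kcal/mol. Next, going from B3LYP-D3(BJ)/def2-SVP to M06-2X/def2-TZVP//B3LYP-D3(BJ)/def2-SVP, in electronic energy in the gas phase, raises the barrier, counted from the separated molecules, by 6.4 kcal/mol. Then, going from B3LYP-D3(BJ)/def2-SVP to PBE0-D3(BJ)/def2-SVP//B3LYP-D3(BJ)/def2-SVP, in electronic energy in the gas phase, lowers the barrier, counted from the separated molecules, by 1.2 kcal/mol. Last in this order, going from B3LYP-D3(BJ)/def2-SVP to PBE0-D3(BJ)/def2-TZVP//B3LYP-D3(BJ)/def2-SVP, in electronic energy in the gas phase, raises the barrier, counted from the separated molecules, by 3.0 kcal/mol.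

With the shifts in hand, what are the barriers themselves? With the saddle point and the minima on both sides kept as optimised at B3LYP-D3(BJ)/def2-SVP, the barrier in electronic energy above the separated molecules in the gas phase comes to 5.2 kcal/mol at B3LYP-D3(BJ)/def2-SVP, 15.2 kcal/mol at B3LYP/6-31G(d), 11.6 kcal/mol at M06-2X/def2-TZVP, 4.0 kcal/mol at PBE0-D3(BJ)/def2-SVP and 8.2 kcal/mol at PBE0-D3(BJ)/def2-TZVP.

Now the two ends of the step: what separates the product from the two starting molecules? The calculation arrives at a -55.8 kcal/mol reaction energy at B3LYP-D3(BJ)/def2-SVP in the gas phase, in electronic energy, between the separate, relaxed molecules of the two sides. Beside it stands a -45.5 kcal/mol reaction energy at B3LYP/6-31G(d)//B3LYP-D3(BJ)/def2-SVP in the gas phase, in electronic energy, between the separate, relaxed molecules of the two sides. Next comes a -53.2 kcal/mol reaction energy at M06-2X/def2-TZVP//B3LYP-D3(BJ)/def2-SVP in the gas phase, in electronic energy, between the separate, relaxed molecules of the two sides. Then there is a -65.9 kcal/mol reaction energy at PBE0-D3(BJ)/def2-SVP//B3LYP-D3(BJ)/def2-SVP in the gas phase, in electronic energy, between the separate, relaxed molecules of the two sides. The list closes with a -57.0 kcal/mol reaction energy at PBE0-D3(BJ)/def2-TZVP//B3LYP-D3(BJ)/def2-SVP in the gas phase, in electronic energy, between the separate, relaxed molecules of the two sides.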